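`CC(C)O/[CH:5]=[CH:7]\[CH2:2][O:1][C:3]#[N:8]>>CC(C)O[C@@H:5]([CH:7]=[CH2:2])[N:8]=[C:3]=[O:1]`

`Clc1cccc(/[CH:5]=[CH:7]\[CH2:2][O:1][C:3]#[N:8])c1>>Clc1cccc([C@H:5]([N:8]=[C:3]=[O:1])[CH:7]=[CH2:2])c1`

The two reactions shown share their class: either one, taken from left to right as drawn, is a [3,3]-sigmatropic rearrangement of an allylic cyanate or thiocyanate to an isocyanate or isothiocyanate.

The isopropoxy member and the 3-chlorophenyl member share one reacting core, with the same labels on its atoms. On the left-hand side of each stands an allylic cyanate: the cyano carbon C3, triple-bonded to N8, sits on O1, O1 sits on the methylene carbon C2, C2 is joined to C7, and C7 is double-bonded to C5. On the right-hand side of each stands an isocyanate on C5, with a vinyl group made of C7 and C2 beside it. Reading across the arrow, N8-C5 is the new bond and O1-C2 is lost. C7-C5 drops to a single bond, while C2-C7 and C3-O1 each rise to a double bond. N8-C3 is triple on the left and double on the right. The one group that is changed is the group on C5. The isopropoxy member has an isopropoxy group there, attached through its oxygen. The 3-chlorophenyl member has a 3-chlorophenyl group, attached through a ring carbon. On the left-hand side this group sits on C5 at one end of the double bond. On the right-hand side it sits on that same carbon, now bonded to N8. On both sides, then, it stands directly on an atom whose bonds change.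

The structures of reactants and products were optimised once, in the gas phase, and both media use them; what is compared throughout is the electronic reaction energy at B3LYP-D3(BJ)/def2-SVP; a difference of 1.0 kcal/mol or less is too close to call; above that, the lower reaction energy is the more negative or less positive one; both reaction energies are defined alike: the difference between the reactant and the product, each at its lowest located minimum, with the left-hand side subtracted.

The reaction energies in the gas phase are -25.0 kcal/mol (the isopropoxy member) and -27.7 kcal/mol (the 3-chlorophenyl member); the difference comes to 2.7 kcal/mol, and the lower value belongs to the 3-chlorophenyl member.

The isopropoxy member has a reaction energy of -23.2 kcal/mol in a conductor-like polarizable continuum model of toluene, the 3-chlorophenyl member one of -26.2 kcal/mol; the two differ by 3.0 kcal/mol, with the 3-chlorophenyl member the lower.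

Subtracting the isopropoxy member's reaction energy from the 3-chlorophenyl member's gives the energy of a formal exchange: the 3-chlorophenyl member's reaction forwards, the isopropoxy member's backwards.

Between the gas phase and the conductor-like model of toluene the shifts in reaction energy are +1.8 kcal/mol for the isopropoxy member, +1.5 kcal/mol for the 3-chlorophenyl member; with its sign, the difference is -2.7 kcal/mol before and -3.0 kcal/mol after the change, 0.3 kcal/mol apart.

From 147 reactions of this class 205 pairs were formed and counted: the median shift of a reaction energy is 1.5 kcal/mol in size, the median change of a difference 0.2 kcal/mol; eight in ten differences change by 0.5 kcal/mol or less; ranking is possible in the gas phase for 151 pairs: in the conductor-like model of toluene the ranking comes out the same in 143, opposite in none, too close to call in 8; that count includes this pair.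

On a further pair from this class, take the difference in the conductor-like model of toluene to be its value in the gas phase: within 0.5 kcal/mol of that value eight times out of ten; the lower member stays the lower in 143 of 151 pairs that can be ranked; the 0.2 kcal/mol of a difference compares with 1.5 kcal/mol for a reaction energy on its own: at least double; what is measured is the change of medium, not the error of the continuum model.

Carried over unchanged, this pair's difference would be off by 0.3 kcal/mol, within the 0.5 kcal/mol allowed; in the gas phase as in the conductor-like model of toluene, the lower reaction energy belongs to the 3-chlorophenyl member.

How often such an estimate holds was counted on some computed cases of the class; for further cases it may hold less often.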